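Which bonds have to form and break in `C[C:3](=O)[NH:9]/[C:7](O)=[N:2]/N>>[H]/[N:9]=[C:7](\O)[N:2](N)[C:3](C)=O`, and how high is the barrier of this step? The bonds that change in this step: a carbon-nitrogen bond forms, a carbon-nitrogen bond breaks, a carbon-nitrogen single bond becomes a double bond and a carbon-nitrogen double bond becomes a single bond; the members of its class, steps that start from one molecule, drawn from two public data sets and recomputed here, share this pattern. The sorting looks at the changing bonds and at which of them share an atom, at nothing beyond in the molecule; the members hold up to 9 non-hydrogen atoms.

C3-N2 has to form and N9-C3 has to break, which hands the acetyl group from N9 to N2. In the reactant, C3 is the carbonyl carbon of that acetyl group: it bears a methyl group and a doubly bonded oxygen, and its remaining bond goes to N9. N9 carries one hydrogen and stands between C3 and C7. C7 bears a hydroxyl group and is joined to N2 by a double bond. N2 carries an amino group and has no bond to C3. The molecule is neutral, with no formal charge on any atom. Along the chain C3, N9, C7, N2, the atoms C3 and N2 stand at the two ends, so the bond that forms joins those ends. At the saddle point the reacting atoms form a ring of four atoms. N9-C7 rises to a double bond and C7-N2 drops to a single bond. In the product, N2 bears the acetyl group, the amino group and C7, and N9 bears one hydrogen and a double bond to C7.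

The geometries come from B3LYP-D3(BJ)/def2-SVP; the barriers, electronic energies in the gas phase, count from the minimum at the reactant end of the path. -0.1 kcal/mol: by so much this step's barrier moves from B3LYP-D3(BJ)/def2-SVP, 35.9 kcal/mol, to ωB97M-V/def2-TZVP, 35.8 kcal/mol. For that change the class's median is -0.6 kcal/mol over 83 steps computed alike; eight of ten lie between -2.2 kcal/mol and +4.5 kcal/mol; this step lies inside that span. The class moves by -0.6 kcal/mol in the median, by less than its allowance; on a single step the median may help or not; what carries over to a next step computed alike is the barrier at B3LYP-D3(BJ)/def2-SVP plus the class's median, with an allowance of 5.1 kcal/mol, as an estimate of the barrier at ωB97M-V/def2-TZVP: in the class itself that held for eight of ten or more of the steps. Taken as it is, this step's barrier at B3LYP-D3(BJ)/def2-SVP misses the one at ωB97M-V/def2-TZVP by 0.1 kcal/mol; the class's median added gives a sum of 35.3 kcal/mol, 0.5 kcal/mol away: within the allowance; for this one step adding the median widens the miss. This step is itself among the 83 steps counted.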